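Let us put both molecules on the board and read what sits where. In `C[Si](C)(C)[N:8]=[N+:5]=[N-:7]` a trimethylsilyl group sits on N8, N5 is the central nitrogen and carries the formal positive charge, and N7 is the terminal nitrogen with the formal negative charge. In `C[C:6](C#N)=[CH2:9]` the alkene carbon C6 bears a methyl group and a cyano group, while C9 is a plain methylene end. The product we draw is `C[Si](C)(C)[N:8]1[N:5]=[N:7][C@@:6](C)(C#N)[CH2:9]1`. Reading across, N8-C9 forms and N7-C6 forms, so the silylated nitrogen ends up next to the methylene carbon and the terminal nitrogen joins the carbon that holds methyl and cyano. C9-C6 drops to a single bond, and so does N8-N5. At the saddle point the reacting atoms N8, N5, N7, C6 and C9 form a ring of five atoms.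

What do we want to know from here? How high is the barrier, and how does that number depend on the level at which we evaluate it? We need a convention before any energy goes on the board: the level is B3LYP-D3(BJ)/def2-SVP in the gas phase and the energies are given in electronic energy, unless something else is named; a barrier is counted from the separated molecules. The saddle point and the minima on both sides were optimised at that level, and every other level is a single point on those same structures.

We take the shifts before the barriers themselves. We begin with the dispersion term within the geometry's own level: at B3LYP-D3(BJ)/def2-SVP, in electronic energy, the D3(BJ) dispersion term lowers the barrier, counted from the separated molecules, by 7.2 kcal/mol. Next we keep the functional with its dispersion term and exchange the basis set: in electronic energy in the gas phase, the change from B3LYP-D3(BJ)/def2-SVP to B3LYP-D3(BJ)/def2-TZVP//B3LYP-D3(BJ)/def2-SVP raises the barrier, counted from the separated molecules, by 4.3 kcal/mol. Then we move on to another level with that same basis set: in electronic energy in the gas phase, the change from B3LYP-D3(BJ)/def2-SVP to M06-2X/def2-TZVP//B3LYP-D3(BJ)/def2-SVP raises the barrier, counted from the separated molecules, by 7.7 kcal/mol. And for the remaining level, in electronic energy in the gas phase, the change from B3LYP-D3(BJ)/def2-SVP to ωB97X-D/def2-SVP//B3LYP-D3(BJ)/def2-SVP raises the barrier, counted from the separated molecules, by 3.5 kcal/mol.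

Now the barriers, in the same order. As our starting value the calculation gives a barrier in electronic energy above the separated molecules at B3LYP-D3(BJ)/def2-SVP in the gas phase that comes to 16.5 kcal/mol. With the dispersion term left out we write a barrier in electronic energy above the separated molecules at B3LYP/def2-SVP//B3LYP-D3(BJ)/def2-SVP in the gas phase that comes to 23.7 kcal/mol. The next line on the board is a barrier in electronic energy above the separated molecules at B3LYP-D3(BJ)/def2-TZVP//B3LYP-D3(BJ)/def2-SVP in the gas phase that comes to 20.8 kcal/mol. Below it we enter a barrier in electronic energy above the separated molecules at M06-2X/def2-TZVP//B3LYP-D3(BJ)/def2-SVP in the gas phase that comes to 24.2 kcal/mol. The list of barriers closes with a barrier in electronic energy above the separated molecules at ωB97X-D/def2-SVP//B3LYP-D3(BJ)/def2-SVP in the gas phase that comes to 20.0 kcal/mol.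

What about the energy of the ring once it is made? For the geometry's own level we find a -16.4 kcal/mol reaction energy in electronic energy between the separate, relaxed molecules of the two sides at B3LYP-D3(BJ)/def2-SVP in the gas phase. Then comes a -9.2 kcal/mol reaction energy in electronic energy between the separate, relaxed molecules of the two sides at B3LYP/def2-SVP//B3LYP-D3(BJ)/def2-SVP in the gas phase. After that we have a -10.1 kcal/mol reaction energy in electronic energy between the separate, relaxed molecules of the two sides at B3LYP-D3(BJ)/def2-TZVP//B3LYP-D3(BJ)/def2-SVP in the gas phase. The fourth entry is a -16.5 kcal/mol reaction energy in electronic energy between the separate, relaxed molecules of the two sides at M06-2X/def2-TZVP//B3LYP-D3(BJ)/def2-SVP in the gas phase. At the bottom of the board stands a -23.1 kcal/mol reaction energy in electronic energy between the separate, relaxed molecules of the two sides at ωB97X-D/def2-SVP//B3LYP-D3(BJ)/def2-SVP in the gas phase.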